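What exactly differs between these two reactions? Start with the drawings. In `C[Si](C)(C)[C:6]([CH:4]=[CH2:9])=[CH2:7].N#C[C:2]#[CH:3]>>C[Si](C)(C)[C:6]1=[CH:4][CH2:9][CH:3]=[C:2](C#N)[CH2:7]1` a trimethylsilyl group sits on C6, and in `C[C:6]([CH:4]=[CH2:9])=[CH2:7].N#C[C:2]#[CH:3]>>C[C:6]1=[CH:4][CH2:9][CH:3]=[C:2](C#N)[CH2:7]1` a methyl group sits on that same atom. The partner in both is `[CH:3]#[C:2]C#N`, with the cyano group on C2 and a hydrogen on C3. Two bonds form, C9-C3 and C7-C2, and the product `C[Si](C)(C)[C:6]1=[CH:4][CH2:9][CH:3]=[C:2](C#N)[CH2:7]1` has a ring of six atoms. C6 takes part in neither new bond, but it stands next to C7, one end of C7-C2. The group is therefore one atom away from a reacting end. C6 is still involved in the reorganisation: C6-C7 and C9-C4 drop to single bonds, and C4-C6 rises to a double bond, while in the partner C2-C3 drops from a triple to a double bond.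

Can a group that forms no bond move the barrier at all, and in which direction? The forecaster judged the electronic difference between the two groups to be small. It reasoned that the free diene would rest in its extended form and would have to reach the cisoid arrangement. It reasoned that a group on C6 would press against the C9 methylene in the extended form and would ease the way to the cisoid shape. The forecaster expected the trimethylsilyl group to push the diene toward that shape more strongly than the methyl group. The forecaster concluded that the trimethylsilyl member should have the lower barrier, and it guessed a size for the gap.

Any comparison of barriers needs a convention: unless something else is named, barriers are counted from the separated molecules and given in electronic energy, in the gas phase, at ωB97M-V/def2-TZVP//B3LYP-D3(BJ)/def2-SVP. Now the direction of the effect. The blind forecast that the trimethylsilyl member would have the lower barrier holds: the barrier in electronic energy above the separated molecules at ωB97M-V/def2-TZVP//B3LYP-D3(BJ)/def2-SVP in the gas phase for the trimethylsilyl member, 17.7 kcal/mol, is lower than that for the methyl member, 20.0 kcal/mol. On the gap itself, the barrier in electronic energy above the separated molecules at ωB97M-V/def2-TZVP//B3LYP-D3(BJ)/def2-SVP in the gas phase of the trimethylsilyl member lies 2.3 kcal/mol below that of the methyl member. The blind forecast of 1.5 kcal/mol for the gap by which the trimethylsilyl member would lie below the other, both barriers taken in electronic energy above the separated molecules at ωB97M-V/def2-TZVP//B3LYP-D3(BJ)/def2-SVP in the gas phase, came out 0.8 kcal/mol too small, which counts as a hit.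

What happens at the transition states? By bond order is meant the Wiberg bond order in the IAO basis, by charge the IAO charge, at B3LYP-D3(BJ)/def2-SVP. C7 stands next to the changed position, and the atom to question is therefore C7. The calculation places -0.23 e on C7 at the transition state of the trimethylsilyl member and -0.25 e on C7 at the transition state of the methyl member. And the two new bonds of the methyl member? C9-C3 is further along than C7-C2 at the transition state of the methyl member. Set side by side, the two members are about the same in the share of its change in bond order that C9-C3 has made, the share of its change in bond order that C7-C2 has made, the charge on C9, the charge on C3 and the charge on C2, all at the transition state. Where on the path do these saddle points stand? The transition state is early in both members.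

Where does the step end? The reaction energy in electronic energy between the separate, relaxed molecules of the two sides at ωB97M-V/def2-TZVP//B3LYP-D3(BJ)/def2-SVP in the gas phase for the trimethylsilyl member, -70.1 kcal/mol, is lower than that for the methyl member, -69.0 kcal/mol.

One question remains: what do the two barriers come to at the geometry's own level? The barrier in electronic energy above the separated molecules at B3LYP-D3(BJ)/def2-SVP in the gas phase for the methyl member, 13.8 kcal/mol, is higher than that for the trimethylsilyl member, 11.5 kcal/mol.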